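The forecaster had the drawn structures, the bonds that change, the level, the medium and the question asked; it had no number from the calculation. The step on the page is `C/[N+:4]([CH2-:7])=[CH:6]/C.C/[CH:2]=[CH:1]/CC#N>>C[N:4]1[CH2:7][C@@H:1](CC#N)[C@H:2](C)[C@@H:6]1C`. As drawn, from left to right, this step is a 1,3-dipolar cycloaddition of an azomethine ylide to an alkene. Partner A is `[CH2-:7]/[N+:4](C)=[CH:6]\C`, which bears N4, C6 and C7, and partner B is `C/[CH:2]=[CH:1]/CC#N`, which bears C1 and C2.

The structures can be read directly. In partner A, N4 carries a methyl group and a formal positive charge, and it stands between two carbons. C7 is a methylene end with a formal negative charge, and C6 carries a methyl group. In partner B, C2 carries a methyl group and C1 a cyanomethyl group, and these two carbons share the double bond. Two bonds form, C6-C2 and C7-C1, and they close a ring of five atoms: N4, C7, C1, C2 and C6. In the drawing, C2-C1 drops to a single bond and C6-N4 drops to a single bond.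

The forecaster reasoned that the ylide was a highly reactive dipole. It reasoned that the alkene had no conjugating acceptor and that the cyano group was insulated by a methylene. The barrier should therefore be higher than for an activated acceptor alkene, and the reactivity of the ylide should keep it in check. On the two new bonds, the forecaster expected unequal progress. It reasoned that C7 was unsubstituted, and it mistook C1 for the less encumbered alkene carbon, though the cyanomethyl group on C1 is at least as bulky as the methyl group on C2. On the forecaster's reasoning, C7-C1 should be the shorter partial bond at the saddle point. C6-C2 should remain the longer one, since it would join two methyl-bearing carbons. The forecaster judged that the reactive dipole would give an early transition state, with both new bonds still long and only partly formed.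

The height of the climb comes next. Here the level is ωB97M-V/def2-TZVP//B3LYP-D3(BJ)/def2-SVP in the gas phase, energies are told in electronic energy and a barrier is measured from the separated molecules, save where something else is named. In the calculation, with the saddle point and the minima on both sides kept as optimised at B3LYP-D3(BJ)/def2-SVP, the barrier in electronic energy above the separated molecules in the gas phase comes to 9.3 kcal/mol at B3LYP/6-31G(d), 3.5 kcal/mol at ωB97X-D/6-311+G(d,p), 2.2 kcal/mol at ωB97X-D/def2-SVP and 4.5 kcal/mol at ωB97M-V/def2-TZVP. The blind forecast of 15.5 kcal/mol for the barrier in electronic energy above the separated molecules at ωB97M-V/def2-TZVP//B3LYP-D3(BJ)/def2-SVP in the gas phase lies 11.0 kcal/mol over the calculated value. Over the whole step the calculation has a -69.7 kcal/mol reaction energy at ωB97M-V/def2-TZVP//B3LYP-D3(BJ)/def2-SVP in the gas phase, in electronic energy, between the separate, relaxed molecules of the two sides. Between the frontier orbitals of the two molecules, the gap from the HOMO of partner A to the LUMO of partner B at B3LYP-D3(BJ)/def2-SVP, 3.9 eV, is smaller than the gap from the HOMO of partner B to the LUMO of partner A at B3LYP-D3(BJ)/def2-SVP, 7.6 eV.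

The geometry of the saddle point is the next question. The optimised structure has C6-C2 measuring 2.48 Å at the transition state. The forecast of 2.38 Å for C6-C2 is 0.10 Å shorter than the calculated value and counts as a hit. The other forming bond has C7-C1 measuring 2.47 Å. The forecast of 2.22 Å for C7-C1 is 0.25 Å shorter than the calculated value. For scale, the calculation has C6-C2 measuring 1.56 Å at the product end of the path and C7-C1 measuring 1.56 Å.

The motion across the saddle point adds to this geometry. The structure has a single imaginary frequency of 300i cm-1. Within that motion, C6-C2 makes up 49% of the stretching of the two forming bonds in the imaginary mode, and C7-C1 makes up 51% of the stretching of the two forming bonds in the imaginary mode. Along the path C7-C1 and C6-C2 change together, and along the path the bonds change in one stage.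

Electron counts at the saddle point remain. The bond orders are of Wiberg's kind, in the IAO basis and the charges are IAO charges, at B3LYP-D3(BJ)/def2-SVP. Charge passes between the molecules: partner A has given up 0.16 e of charge at the transition state, and partner B has taken up 0.16 e of charge at the transition state. The structure carries a C6-C2 bond order of 0.26 at the transition state and a C7-C1 bond order of 0.26. The bonds of the ylide and the alkene show a C6-N4 bond order of 1.31, a C7-N4 bond order of 1.31 and a C2-C1 bond order of 1.62. As to how far the step has come, at the transition state, C6-C2 and C7-C1 are about equally far along, and the two forming bonds have made 26% of their change in bond order on average at the transition state. The blind forecast that the transition state would be early holds: the transition state is early.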